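Two bonds form in `C[Si](C)(C)[N:5]=[N+:3]=[N-:1].N#C[C:2](C#N)=[CH2:7]>>C[Si](C)(C)[N:5]1[N:3]=[N:1][CH2:7][C:2]1(C#N)C#N`: N5-C2 and N1-C7. N5-N3 drops to a single bond, and C2-C7 drops to a single bond too. Nothing is drawn as breaking outright: C2 and C7 stay joined, as do N5, N3 and N1 in their chain. N5 carries the trimethylsilyl group on both sides of the arrow, C2 carries both cyano groups, and C7 is the methylene end. In the product, N5, N3, N1, C7 and C2 make up a five-membered ring.

As drawn, from left to right, this step is a 1,3-dipolar cycloaddition of an azide to an alkene.

At the saddle point of this step the reacting atoms form a ring of five atoms. That saddle point and the minima on both sides were optimised at B3LYP-D3(BJ)/def2-SVP. Every other level in these notes is a single point on those structures. Things to pin down: how high is the barrier to reach that saddle point, what is the reaction energy, and how far do those two numbers differ from level to level?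

The setting, unless another is named: electronic energy, B3LYP-D3(BJ)/def2-SVP, the gas phase, with a barrier measured from the separated molecules.

On the geometry's own level, the calculation gives a barrier of 10.4 kcal/mol above the separated molecules, in electronic energy at B3LYP-D3(BJ)/def2-SVP in the gas phase. The energy balance of the step is a reaction energy of -15.4 kcal/mol between the separate, relaxed molecules of the two sides, in electronic energy at B3LYP-D3(BJ)/def2-SVP in the gas phase.

Now the other levels, going by their names: one functional after another, one basis set after another. Take the same basis set with the dispersion term left off, B3LYP/def2-SVP. The single point there comes to a barrier of 19.7 kcal/mol above the separated molecules, in electronic energy at B3LYP/def2-SVP//B3LYP-D3(BJ)/def2-SVP in the gas phase. With B3LYP-D3(BJ)/def2-SVP as the reference, B3LYP/def2-SVP//B3LYP-D3(BJ)/def2-SVP gives a barrier, counted from the separated molecules, that is 9.3 kcal/mol higher, in electronic energy in the gas phase. The whole step then stands at a reaction energy of -5.8 kcal/mol between the separate, relaxed molecules of the two sides, in electronic energy at B3LYP/def2-SVP//B3LYP-D3(BJ)/def2-SVP in the gas phase.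

Next, with the dispersion term back, the basis set alone changes, giving B3LYP-D3(BJ)/def2-TZVP. Here the step has a barrier of 15.3 kcal/mol above the separated molecules, in electronic energy at B3LYP-D3(BJ)/def2-TZVP//B3LYP-D3(BJ)/def2-SVP in the gas phase. With B3LYP-D3(BJ)/def2-SVP as the reference, B3LYP-D3(BJ)/def2-TZVP//B3LYP-D3(BJ)/def2-SVP gives a barrier, counted from the separated molecules, that is 4.9 kcal/mol higher, in electronic energy in the gas phase. The step as a whole comes out with a reaction energy of -8.7 kcal/mol between the separate, relaxed molecules of the two sides, in electronic energy at B3LYP-D3(BJ)/def2-TZVP//B3LYP-D3(BJ)/def2-SVP in the gas phase.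

Keeping that basis set, the next name is PBE0-D3(BJ)/def2-TZVP. This single point assigns the step a barrier of 12.9 kcal/mol above the separated molecules, in electronic energy at PBE0-D3(BJ)/def2-TZVP//B3LYP-D3(BJ)/def2-SVP in the gas phase. With B3LYP-D3(BJ)/def2-SVP as the reference, PBE0-D3(BJ)/def2-TZVP//B3LYP-D3(BJ)/def2-SVP gives a barrier, counted from the separated molecules, that is 2.5 kcal/mol higher, in electronic energy in the gas phase. For the two ends of the step I note a reaction energy of -17.6 kcal/mol between the separate, relaxed molecules of the two sides, in electronic energy at PBE0-D3(BJ)/def2-TZVP//B3LYP-D3(BJ)/def2-SVP in the gas phase.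

Then a level that differs in functional and basis set at once, M06-2X/6-311+G(d,p). The step gets a barrier of 15.5 kcal/mol above the separated molecules, in electronic energy at M06-2X/6-311+G(d,p)//B3LYP-D3(BJ)/def2-SVP in the gas phase. With B3LYP-D3(BJ)/def2-SVP as the reference, M06-2X/6-311+G(d,p)//B3LYP-D3(BJ)/def2-SVP gives a barrier, counted from the separated molecules, that is 5.1 kcal/mol higher, in electronic energy in the gas phase. Its balance between the two ends is a reaction energy of -19.8 kcal/mol between the separate, relaxed molecules of the two sides, in electronic energy at M06-2X/6-311+G(d,p)//B3LYP-D3(BJ)/def2-SVP in the gas phase.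

The final name returns to the basis set of the geometry, ωB97X-D/def2-SVP. On those same structures the calculation yields a barrier of 14.2 kcal/mol above the separated molecules, in electronic energy at ωB97X-D/def2-SVP//B3LYP-D3(BJ)/def2-SVP in the gas phase. With B3LYP-D3(BJ)/def2-SVP as the reference, ωB97X-D/def2-SVP//B3LYP-D3(BJ)/def2-SVP gives a barrier, counted from the separated molecules, that is 3.8 kcal/mol higher, in electronic energy in the gas phase. For the ends of the step, the entry in my notes is a reaction energy of -21.6 kcal/mol between the separate, relaxed molecules of the two sides, in electronic energy at ωB97X-D/def2-SVP//B3LYP-D3(BJ)/def2-SVP in the gas phase.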